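In `C[Si](C)(C)O[C:4]1=[CH:9][C:7](=O)[C@H:3]1Cl>>C[Si](C)(C)O/[C:4]([CH:9]=[C:7]=O)=[CH:3]\Cl` the bond that has to break is C7-C3, and no bond between two unconnected atoms has to form. The reactant is a four-membered ring with a ketone at C7, a trimethylsilyloxy group on C4 and a chlorine on C3. Along with that break, C7-C9 rises to a double bond, C4-C3 rises to a double bond, and C9-C4 drops to a single bond. The step drawn here, read from left to right, is an electrocyclic ring opening of a cyclobutenone to a vinylketene. The saddle point and the minima on both sides were optimised at B3LYP-D3(BJ)/def2-SVP, and every other level here is a single point on those structures. As someone who has to plan around a number like this, I want three things. How high is the barrier on the structures as optimised? What does each of the other levels give for this one saddle point? And how far does each of them stand from the geometry's own level, and in which direction?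

The setting, unless another is named: electronic energy, B3LYP-D3(BJ)/def2-SVP, the gas phase, with a barrier measured from the reactant at its lowest located minimum. For the structures as optimised, the calculation gives a barrier of 22.3 kcal/mol in electronic energy above the reactant at its lowest located minimum at B3LYP-D3(BJ)/def2-SVP in the gas phase. The first single point brings a barrier of 23.4 kcal/mol in electronic energy above the reactant at its lowest located minimum at B3LYP/6-31G(d)//B3LYP-D3(BJ)/def2-SVP in the gas phase. A change of method on the next one yields a barrier of 26.3 kcal/mol in electronic energy above the reactant at its lowest located minimum at M06-2X/6-31G(d)//B3LYP-D3(BJ)/def2-SVP in the gas phase. The computed value then comes to a barrier of 25.2 kcal/mol in electronic energy above the reactant at its lowest located minimum at PBE0-D3(BJ)/def2-SVP//B3LYP-D3(BJ)/def2-SVP in the gas phase. Two levels remain, and they differ from each other in basis set alone. One of them has a barrier of 27.3 kcal/mol in electronic energy above the reactant at its lowest located minimum at ωB97X-D/def2-SVP//B3LYP-D3(BJ)/def2-SVP in the gas phase. The other has a barrier of 27.0 kcal/mol in electronic energy above the reactant at its lowest located minimum at ωB97X-D/6-311+G(d,p)//B3LYP-D3(BJ)/def2-SVP in the gas phase.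

Now the reaction energies, taken in the same order. The minima as optimised give a reaction energy of 2.6 kcal/mol in electronic energy between the reactant and the product, each at its lowest located minimum at B3LYP-D3(BJ)/def2-SVP in the gas phase. Next comes a reaction energy of 5.1 kcal/mol in electronic energy between the reactant and the product, each at its lowest located minimum at B3LYP/6-31G(d)//B3LYP-D3(BJ)/def2-SVP in the gas phase. The following single point has a reaction energy of 4.3 kcal/mol in electronic energy between the reactant and the product, each at its lowest located minimum at M06-2X/6-31G(d)//B3LYP-D3(BJ)/def2-SVP in the gas phase. After that stands a reaction energy of 7.2 kcal/mol in electronic energy between the reactant and the product, each at its lowest located minimum at PBE0-D3(BJ)/def2-SVP//B3LYP-D3(BJ)/def2-SVP in the gas phase. The closing pair consists of a reaction energy of 6.8 kcal/mol in electronic energy between the reactant and the product, each at its lowest located minimum at ωB97X-D/def2-SVP//B3LYP-D3(BJ)/def2-SVP in the gas phase and a reaction energy of 6.5 kcal/mol in electronic energy between the reactant and the product, each at its lowest located minimum at ωB97X-D/6-311+G(d,p)//B3LYP-D3(BJ)/def2-SVP in the gas phase.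

A barrier for this step is only useful to me with its level attached, so the geometry's own level now serves as the yardstick, and the levels come in the same order again. Going from B3LYP-D3(BJ)/def2-SVP to B3LYP/6-31G(d)//B3LYP-D3(BJ)/def2-SVP, in electronic energy in the gas phase, raises the barrier, counted from the reactant at its lowest located minimum, by 1.1 kcal/mol. For the next single point, going from B3LYP-D3(BJ)/def2-SVP to M06-2X/6-31G(d)//B3LYP-D3(BJ)/def2-SVP, in electronic energy in the gas phase, raises the barrier, counted from the reactant at its lowest located minimum, by 4.0 kcal/mol. Then, going from B3LYP-D3(BJ)/def2-SVP to PBE0-D3(BJ)/def2-SVP//B3LYP-D3(BJ)/def2-SVP, in electronic energy in the gas phase, raises the barrier, counted from the reactant at its lowest located minimum, by 2.9 kcal/mol. For the first of the remaining pair, going from B3LYP-D3(BJ)/def2-SVP to ωB97X-D/def2-SVP//B3LYP-D3(BJ)/def2-SVP, in electronic energy in the gas phase, raises the barrier, counted from the reactant at its lowest located minimum, by 5.0 kcal/mol. For the second, going from B3LYP-D3(BJ)/def2-SVP to ωB97X-D/6-311+G(d,p)//B3LYP-D3(BJ)/def2-SVP, in electronic energy in the gas phase, raises the barrier, counted from the reactant at its lowest located minimum, by 4.7 kcal/mol.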